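The forecaster thought at once of a ring closure of a diene onto itself. The starting material is `C[C:2](C)=[C:7](O)[C:5](O)=[CH2:9]`, a chain of four carbons, C2, C7, C5 and C9, with a double bond drawn at each end of the chain. C2 carries two methyl groups, C9 is a plain methylene end, and the two inner carbons C7 and C5 each carry a hydroxyl group. In the product `C[C:2]1(C)[CH2:9][C:5](O)=[C:7]1O` the two ends are joined. C2-C9 forms, and a ring of four carbons results. C7-C2 drops to a single bond, C5-C9 drops to a single bond, and C7-C5 rises to a double bond, with both hydroxyl groups now on the ring double bond.

The forecaster reasoned that this is a single pericyclic event with nothing else going on. It reasoned that the cost would lie in twisting the two end carbons out of the diene and in building a small ring, and that the new single bond would repay only part of it. For the bare hydrocarbon the forecaster expected a high barrier. The two methyl groups on C2 were thought to work in two opposing ways that should about cancel. The hydroxyl groups should help the product side somewhat, the forecaster argued, but it reasoned that their help to the barrier would stay limited since the oxygens are not on the carbons that join. As for geometry, the forecaster pictured the end carbons already turned and the new bond still long at the top of the path. On the position of the transition state the forecaster judged that it should be central.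

Now to what the calculation gives, geometry ahead of energy. The reacting atoms form a ring of four at the saddle point, which has a single imaginary frequency of 483i cm-1. The calculation places the two ends at a C2-C9 distance of 2.23 Å at the transition state, against a C2-C9 distance of 1.58 Å at the product end of the path. A word on terms is needed here: by bond order is meant the Wiberg bond order in the IAO basis, by charge the IAO charge, at B3LYP-D3(BJ)/def2-SVP. The calculation finds C2-C9 with a bond order of 0.53 at the transition state, and C2-C9 stands at 53% of its change in bond order. Around the rest of the ring it gives C7-C2 with a bond order of 1.24, C7-C5 with a bond order of 1.45 and C5-C9 with a bond order of 1.31. As for the course of events, along the path the bonds change in one stage. The charges on the two joining carbons can be followed as well. The calculation gives a charge of -0.02 e on C2 at the reactant end of the path and a charge of -0.39 e on C9. At the top of the path it gives a charge of 0.06 e on C2 at the transition state and a charge of -0.35 e on C9.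

What does the closure cost? On conventions: unless something else is named, an energy here is an electronic energy at ωB97M-V/def2-TZVP on geometries from B3LYP-D3(BJ)/def2-SVP in the gas phase, and a barrier is counted from the minimum at the reactant end of the path. The calculation gives a barrier of 44.9 kcal/mol in electronic energy above the minimum at the reactant end of the path at ωB97M-V/def2-TZVP//B3LYP-D3(BJ)/def2-SVP in the gas phase. For the whole step it gives a reaction energy of 6.6 kcal/mol in electronic energy between the minima at the two ends of the path at ωB97M-V/def2-TZVP//B3LYP-D3(BJ)/def2-SVP in the gas phase.

That leaves the verdicts, item by item. On the new bond: the blind forecast of 2.15 Å for C2-C9 at the transition state came out 0.08 Å too short, which counts as a hit. On where the saddle point lies along the path: the blind forecast that the transition state would be central holds: this is a central transition state. On the height of the climb: the blind forecast of 41.0 kcal/mol for the barrier in electronic energy above the minimum at the reactant end of the path at ωB97M-V/def2-TZVP//B3LYP-D3(BJ)/def2-SVP in the gas phase came out 3.9 kcal/mol too low.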